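What does this step do, `C[c:1]1[c:4](N)o[cH:5][c:2]1O>>C[C:1]1=[C:2](O)[C@H:5]2O[C@:4]21N`, and how far does its barrier depend on the kind of calculation?

Start with what is drawn. The reactant `C[c:1]1[c:2](O)[cH:5]o[c:4]1N` is a furan, a five-membered ring of four carbons and one oxygen, and each of its ring carbons carries a label: C1 bears the methyl group, C2 the hydroxyl group, C4 the amino group and C5 a hydrogen. Its class: steps of two public data sets, computed anew, in which bonds between the same elements form, break and change their order in the same pattern.

Go round the ring from the oxygen: it is bonded to C4, C4 to C1, C1 to C2, C2 to C5, and C5 back to the oxygen. The reacting atoms C4 and C5 are therefore the two carbons that flank the oxygen. One way round the ring the oxygen alone lies between them; the other way C1 and C2 lie between them. At C4 stands the amino group, and on its neighbour C1 the methyl group; at C5 stands a hydrogen, and on its neighbour C2 the hydroxyl group. Drawn with alternating bonds, the furan has its double bonds at C4-C1 and C2-C5, with C2-C1 as the single bond between them. Neither molecule carries a formal charge, and both are made of the same atoms.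

In the step, C4-C5 forms across the ring. C4-C1 drops to a single bond, C2-C5 drops to a single bond, and C2-C1 rises to a double bond. The oxygen stays bonded to both C4 and C5. The product `C[C:1]1=[C:2](O)[C@H:5]2O[C@@:4]12N` has two new rings, fused at C4-C5: a three-membered ring of C4, C5 and the oxygen, and a four-membered ring of C4, C1, C2 and C5. The methyl group and the hydroxyl group now stand on the two ends of the new double bond.

Gas phase, electronic energies, barriers from the minimum at the reactant end of the path; the geometries come from B3LYP-D3(BJ)/def2-SVP. From M06-2X/def2-TZVP to ωB97M-V/def2-TZVP this step's barrier goes from 75.7 kcal/mol to 75.0 kcal/mol: by -0.7 kcal/mol. Of its class 59 steps are computed alike: for them that move has a median of -1.2 kcal/mol, and eight of ten lie between -2.1 kcal/mol and -0.6 kcal/mol: this step lies inside that span. What to allow for on a next step of this class computed alike: 0.9 kcal/mol around the barrier at M06-2X/def2-TZVP with the class's median added, as in eight of ten or more of these steps. For this step the sum is 74.5 kcal/mol and the barrier at ωB97M-V/def2-TZVP 75.0 kcal/mol: 0.5 kcal/mol apart, within the allowance; without the median added the miss is 0.7 kcal/mol; this step is one of the 59 steps counted.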